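The reaction as drawn is `O=C[C:1]([CH:7]=[CH2:8])=[CH2:5].Brc1ccc(C[CH:4]=[O:9])cc1>>O=C[C:1]1=[CH:7][CH2:8][C@@H:4](Cc2ccc(Br)cc2)[O:9][CH2:5]1`. In the first molecule, C1 carries a formyl group and is double-bonded to the methylene carbon C5; its other neighbour, C7, is double-bonded to the methylene carbon C8. In the second molecule, C4 is an aldehyde carbon, double-bonded to O9 and carrying a methylene group joined to a para-bromophenyl ring.

As drawn, from left to right, this step is a hetero-Diels-Alder reaction of a diene with a heterodienophile.

Which bonds change? C8-C4 forms and C5-O9 forms, closing a six-membered ring that holds O9. In the drawn product C7-C1 rises to a double bond, while C8-C7, C1-C5 and C4-O9 each drop to a single bond. The formyl group stays on C1.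

The saddle point and the minima on both sides were optimised at B3LYP-D3(BJ)/def2-SVP. At the saddle point the reacting atoms form a ring of six atoms, and the transition state is endo. How high is the barrier, and how much does that number differ from level to level?

The setting, unless another is named: electronic energy, B3LYP-D3(BJ)/def2-SVP, the gas phase, with a barrier measured from the separated molecules. On this footing the step has a barrier that comes to 12.3 kcal/mol above the separated molecules, in electronic energy at B3LYP-D3(BJ)/def2-SVP in the gas phase.

What do single points on those structures give? One yields a barrier that comes to 11.3 kcal/mol above the separated molecules, in electronic energy at B3LYP-D3(BJ)/6-31G(d)//B3LYP-D3(BJ)/def2-SVP in the gas phase. Another yields a barrier that comes to 16.7 kcal/mol above the separated molecules, in electronic energy at B3LYP-D3(BJ)/def2-TZVP//B3LYP-D3(BJ)/def2-SVP in the gas phase. The next pair brings a barrier that comes to 10.7 kcal/mol above the separated molecules, in electronic energy at PBE0-D3(BJ)/def2-SVP//B3LYP-D3(BJ)/def2-SVP in the gas phase and a barrier that comes to 14.1 kcal/mol above the separated molecules, in electronic energy at PBE0-D3(BJ)/def2-TZVP//B3LYP-D3(BJ)/def2-SVP in the gas phase. The remaining level brings a barrier that comes to 15.9 kcal/mol above the separated molecules, in electronic energy at ωB97X-D/def2-SVP//B3LYP-D3(BJ)/def2-SVP in the gas phase.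

What separates the two sides of the reaction? The calculation has a reaction energy that comes to -32.7 kcal/mol between the separate, relaxed molecules of the two sides, in electronic energy at B3LYP-D3(BJ)/def2-SVP in the gas phase. The single points add a reaction energy that comes to -32.8 kcal/mol between the separate, relaxed molecules of the two sides, in electronic energy at B3LYP-D3(BJ)/6-31G(d)//B3LYP-D3(BJ)/def2-SVP in the gas phase and a reaction energy that comes to -26.1 kcal/mol between the separate, relaxed molecules of the two sides, in electronic energy at B3LYP-D3(BJ)/def2-TZVP//B3LYP-D3(BJ)/def2-SVP in the gas phase. Next come a reaction energy that comes to -41.4 kcal/mol between the separate, relaxed molecules of the two sides, in electronic energy at PBE0-D3(BJ)/def2-SVP//B3LYP-D3(BJ)/def2-SVP in the gas phase and a reaction energy that comes to -36.4 kcal/mol between the separate, relaxed molecules of the two sides, in electronic energy at PBE0-D3(BJ)/def2-TZVP//B3LYP-D3(BJ)/def2-SVP in the gas phase. The remaining level has a reaction energy that comes to -38.1 kcal/mol between the separate, relaxed molecules of the two sides, in electronic energy at ωB97X-D/def2-SVP//B3LYP-D3(BJ)/def2-SVP in the gas phase.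

How far does each barrier stand from that of the geometry's own level? Set against B3LYP-D3(BJ)/def2-SVP, B3LYP-D3(BJ)/6-31G(d)//B3LYP-D3(BJ)/def2-SVP moves the barrier, counted from the separated molecules, by 1.0 kcal/mol: the two values count as about the same; both barriers are in electronic energy in the gas phase. Next, set against B3LYP-D3(BJ)/def2-SVP, B3LYP-D3(BJ)/def2-TZVP//B3LYP-D3(BJ)/def2-SVP raises the barrier, counted from the separated molecules, by 4.4 kcal/mol; both barriers are in electronic energy in the gas phase. Then, set against B3LYP-D3(BJ)/def2-SVP, PBE0-D3(BJ)/def2-SVP//B3LYP-D3(BJ)/def2-SVP lowers the barrier, counted from the separated molecules, by 1.6 kcal/mol; both barriers are in electronic energy in the gas phase. The pair's second member comes next: set against B3LYP-D3(BJ)/def2-SVP, PBE0-D3(BJ)/def2-TZVP//B3LYP-D3(BJ)/def2-SVP raises the barrier, counted from the separated molecules, by 1.8 kcal/mol; both barriers are in electronic energy in the gas phase. For the remaining level, set against B3LYP-D3(BJ)/def2-SVP, ωB97X-D/def2-SVP//B3LYP-D3(BJ)/def2-SVP raises the barrier, counted from the separated molecules, by 3.6 kcal/mol; both barriers are in electronic energy in the gas phase.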